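Question: in this step, which bonds are new, between which atoms, and what stands at the reacting atoms?

In `Fc1ccc([C:1]#[N+:2][O-:7])cc1`, C1 carries a para-fluorophenyl group and is triple-bonded to N2, and N2, with a formal positive charge, is bonded to O7, with a formal negative charge. In `CS[C:8]#[C:6]C`, C8 and C6 are the two ends of a carbon-carbon triple bond; C8 carries a methylthio group, attached through sulfur, and C6 carries a methyl group. The product is `CS[c:8]1[c:1](-c2ccc(F)cc2)[n:2][o:7][c:6]1C`. The step drawn here, read from left to right, is a 1,3-dipolar cycloaddition of a nitrile oxide to an alkyne.

Two bonds form: C1-C8 and O7-C6. C1-C8 joins the carbon bearing the fluorophenyl group to the sulfur-bearing alkyne carbon, and O7-C6 joins the oxygen end of the left-hand reactant to the methyl-bearing alkyne carbon. The two reactants join into one molecule with no atom lost. The new bonds close a ring of five atoms, running C1, N2, O7, C6, C8 and back to C1. C1-N2 is a triple bond in the left-hand reactant and a double bond in the ring; C8-C6 is a triple bond in the alkyne and a double bond in the ring. O7 has one bond, to N2, in the left-hand reactant and two in the product, to N2 and C6. C8 and C6 each have two neighbours in the alkyne and three in the ring. The product is drawn with no formal charge on N2 or O7.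

All energies are electronic energies in the gas phase; the two levels differ in how the energy is computed, not in the structures: the geometries are those of B3LYP-D3(BJ)/def2-SVP; a reaction energy is the difference between the separate, relaxed molecules of the two sides. The reaction energy of this step is -81.6 kcal/mol at B3LYP-D3(BJ)/def2-SVP, -74.6 kcal/mol at B3LYP-D3(BJ)/def2-TZVP: a shift of +7.0 kcal/mol. For this class (231 counted steps), the median shift is +6.5 kcal/mol, with eight of ten between +5.4 kcal/mol and +7.7 kcal/mol; this step is among those counted and lies inside that span. As to a further step of the class, the estimate of the reaction energy at B3LYP-D3(BJ)/def2-TZVP is the value at B3LYP-D3(BJ)/def2-SVP plus 6.5 kcal/mol; 1.2 kcal/mol is the margin, as far as that span reaches from the median; such a margin covers the move from one level to the other and says nothing of the error left at the second. Applied to this step, the rule turns -81.6 kcal/mol into -75.1 kcal/mol (plus 6.5 kcal/mol), where B3LYP-D3(BJ)/def2-TZVP gives -74.6 kcal/mol, a gap of 0.5 kcal/mol, inside the margin.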